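Here is today's step, and I want you to keep it in front of you the whole hour: `C/[CH:5]=[CH:7]/COC/[CH:6]=[C:2](\F)[CH:3]=[CH2:8]>>C[C@@H:5]1[CH2:8][CH:3]=[C:2](F)[C@@H:6]2COC[C@H:7]21`. The forecaster judged the alkene between C5 and C7 to be unactivated, and it thought the fluorine on C2 would perturb the diene only mildly. Hold on to those two thoughts while we read the drawing properly.

The step drawn here, read from left to right, is an intramolecular Diels-Alder reaction.

What can you read off the structures yourself? The chain from C8 through C3 and C2 to C6 is the diene, and the fluorine stands on C2. A methyl group stands on C5. An ether link of three atoms joins C7 to C6: a methylene, the oxygen, then another methylene. Two bonds form, C8-C5 and C6-C7. C3-C2 gains double-bond character, while C8-C3, C2-C6 and C5-C7 each drop to a single bond. The product holds a six-membered carbon ring fused to a five-membered ring that contains the oxygen.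

Now put yourself in the forecaster's chair, with no computer at hand. What should the barrier look like? The forecaster reasoned that little polarization would be there to lower it. It expected the ether link to cost enthalpy on leaving its lowest extended arrangement. So the barrier should get no help from the substituents, in the forecaster's view.

And the two new bonds, what would you say of them? The forecaster expected them to be unequal. It reasoned that the ether link should pull C6 and C7 together and make C6-C7 the shorter bond. It expected C8-C5 to be the longer one, at the methyl-bearing carbon and the freer diene end. What of the look of the transition state? The forecaster pictured it as central, with the diene still largely intact.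

Now let us turn to the numbers, and take them one at a time. A word on terms comes first: here the level is B3LYP-D3(BJ)/def2-TZVP//B3LYP-D3(BJ)/def2-SVP in the gas phase, energies are told in enthalpy and a barrier is measured from the reactant at its lowest located minimum, save where something else is named. Start with the two ends of the path, where the calculation has a -24.6 kcal/mol reaction energy at B3LYP-D3(BJ)/def2-TZVP//B3LYP-D3(BJ)/def2-SVP in the gas phase, in enthalpy, between the reactant and the product, each at its lowest located minimum. What about the climb between them? It comes out as a barrier of 26.9 kcal/mol at B3LYP-D3(BJ)/def2-TZVP//B3LYP-D3(BJ)/def2-SVP in the gas phase, in enthalpy, above the reactant at its lowest located minimum. The blind forecast of 26.0 kcal/mol for the barrier in enthalpy above the reactant at its lowest located minimum at B3LYP-D3(BJ)/def2-TZVP//B3LYP-D3(BJ)/def2-SVP in the gas phase was 0.9 kcal/mol too low, which counts as a hit.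

Next, go to the saddle point itself. Its ring fusion is trans. The optimised structure has a C6-C7 distance of 2.18 Å at the transition state. The forecast of 2.20 Å for C6-C7 was 0.02 Å too long, which counts as a hit. At the other new bond you find a C8-C5 distance of 2.33 Å. The forecast of 2.38 Å for C8-C5 was 0.05 Å too long, which counts as a hit. Set the pair side by side: C8-C5 at the transition state, 2.33 Å, is longer than C6-C7, 2.18 Å. For scale, the product end of the path has a C8-C5 distance of 1.55 Å at the product end of the path and a C6-C7 distance of 1.53 Å.

Lengths are one ruler, and you have a second one available. For that one, the charges are IAO charges and the bond orders are of Wiberg's kind, in the IAO basis, at B3LYP-D3(BJ)/def2-SVP. What does the old framework look like at the saddle point? Along the diene you read a C8-C3 bond order of 1.54 at the transition state, a C3-C2 bond order of 1.33 and a C2-C6 bond order of 1.43. The alkene unit has a C5-C7 bond order of 1.50. And the new bonds? Here you have a C8-C5 bond order of 0.34 and a C6-C7 bond order of 0.35. Put as progress, C8-C5 stands at 34% of its change in bond order, and C6-C7 stands at 35% of its change in bond order. At the transition state, C6-C7 and C8-C5 are about equally far along. The two forming bonds have made 35% of their change in bond order on average at the transition state. The path has a single stage. On the question of where the saddle point lies along that path, the blind forecast that the transition state would be central does not hold: the transition state is early. For steps of this kind the more reliable ωB97M-V/def2-TZVP puts the reaction energy about 10 kcal/mol lower than B3LYP-D3(BJ)/def2-TZVP does, which would make it about -35 kcal/mol in enthalpy for this step.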